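In `C[n:7]1[n:1][n:2][c:4](-c2ccc(-c3c(F)c(F)c(F)c(F)c3F)cc2)[n:6]1` a methyl group sits on N7 and a phenylene ring sits on C4, and that phenylene ring carries a pentafluorophenyl group at its para position. The ring that holds N7 and C4 has five members, one carbon and four nitrogens, in the sequence N7, N1, N2, C4, N6 and back to N7. N1, N2 and N6 bear no substituent. The reaction as drawn is `C[n:7]1[n:1][n:2][c:4](-c2ccc(-c3c(F)c(F)c(F)c(F)c3F)cc2)[n:6]1>>C[N-:7][N+:6]#[C:4]c1ccc(-c2c(F)c(F)c(F)c(F)c2F)cc1.[N:1]#[N:2]`. The step drawn here, read from left to right, is a loss of dinitrogen from a 2,5-disubstituted tetrazole to a nitrile imine.

N7 has three neighbours: the methyl carbon, N1 and N6. C4 also has three: the attached carbon of the phenylene ring, N2 and N6. N1 and N2 are adjacent and lie between N7 and C4 on one side of the ring, while N6 alone lies between them on the other side. Two bonds break, C4-N2 and N7-N1, and both belong to the ring. These two bonds are the only links between the N1, N2 pair and the rest of the molecule, so the pair separates as a molecule of its own and the ring is opened at both ends of that pair. One reactant molecule gives two product molecules. In the dinitrogen, N1-N2 is drawn as a triple bond. In the other product, `C[N-:7][N+:6]#[C:4]c1ccc(-c2c(F)c(F)c(F)c(F)c2F)cc1`, C4-N6 is drawn as a triple bond, N6 bears a formal positive charge, and N7 bears a formal negative charge beside its methyl group. The bonds of the methyl group and of both benzene rings stand outside the list of changes.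

B3LYP-D3(BJ)/def2-SVP, gas phase, for energies, geometries and harmonic frequencies alike; in this class one molecule passes through the saddle point, and both barriers count from the reactant at its lowest located minimum. The energy that vibrations keep at absolute zero, the zero-point energy, differs between starting point and saddle point: that difference is added. In electronic energy 44.2 kcal/mol, with zero-point energy 40.3 kcal/mol: this reaction's correction comes to -3.9 kcal/mol. Over 197 counted reactions of the class: a median of -3.7 kcal/mol, -3.9 kcal/mol to -3.6 kcal/mol for four in five. Among these reactions a correction of -3.7 kcal/mol brought the electronic barrier to the one with zero-point energy, within a margin of 0.2 kcal/mol, in at least four cases in five. 44.2 kcal/mol less 3.7 kcal/mol leaves 40.5 kcal/mol; computed: 40.3 kcal/mol; the gap, 0.2 kcal/mol, lies inside the margin.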